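At the reactant end of the path, before any bond has started to change, the molecule is a ketone that bears a trimethylsilyl group on the carbon next to its carbonyl carbon: `C[Si:2](C)(C)[CH2:8][C:6](c1ccc(C#N)cc1)=[O:9]`. At the product end stands a silyl enol ether of the same composition: `C[Si:2](C)(C)[O:9][C:6](c1ccc(C#N)cc1)=[CH2:8]`. The step drawn here, read from left to right, is a 1,3-shift of a silyl group from carbon to oxygen.

In the reactant, Si2 is bonded to three methyl groups and to C8. C8 is a methylene carbon with two hydrogens, and its two further bonds go to Si2 and C6. C6 is the carbonyl carbon: it has a double bond to O9, a single bond to C8 and a single bond to a benzene ring. That ring bears a cyano group in the para position relative to C6. O9 is bonded to C6 alone, and Si2 and O9 share no bond in the drawn reactant. Neither structure carries a formal charge.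

Both C8 and O9 are attached to C6, so the silyl group moves from one neighbour of C6 to the other. Four bonds change among the atoms Si2, C8, C6 and O9. Si2-O9 forms. Si2-C8 breaks. C8-C6 rises to a double bond. C6-O9 drops to a single bond. One bond is thus made, one is lost, and two change their drawn order.

The remaining groups stay where they are. The three methyl groups remain on Si2 at both ends of the path, the two hydrogens remain on C8, and the para-cyanophenyl group remains on C6. In the drawn product, O9 links Si2 to C6, C6 bears O9 and the aromatic ring, and C8 has become a terminal methylene end. No atom enters or leaves, and the whole change takes place within one molecule.

How far a bond has come means the share that it has made of its change in Wiberg bond order between the path's two ends; energies are electronic, at B3LYP-D3(BJ)/def2-SVP, in the gas phase, counted from the minimum at the reactant end of the path. The barrier comes to 34.0 kcal/mol, the reaction energy to -7.6 kcal/mol. The saddle point has Si2-O9 at 2.00 Å (bond order 0.39) and Si2-C8 at 2.30 Å (bond order 0.36). On the mean the two forming and breaking bonds have come 54% of their way at the saddle point; the 56 steps of its class computed alike show a median of 54%, eight of ten between 52% and 55%: this step lies at that median. Halved at the median of their reaction energies, -7.7 kcal/mol, these steps show a median of 54% at the saddle points of the more downhill half and of 54% in the other half: within a point of each other: in this class the two halves do not part; this step is of the less downhill half. Three classes, computed alike and ordered by their median reaction energies, each with that median and, behind it, the median of how far the bonds have come at its saddle points: an epoxidation of an alkene by a peracid (the Prilezhaev reaction), 176 steps: -53.6 kcal/mol, 27%; this step's class, 56 steps: -7.7 kcal/mol, 54%; a retro-hetero-Diels-Alder loss of sulfur dioxide from a sultine to a diene, 63 steps: +7.4 kcal/mol, 56%. Within 2 points of the median of this step's class: there lie eight of ten or more of its steps, and so much a next step of the class has to allow for.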